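Start with what is drawn. The enol partner is `C=C(C)[C:7](O)=[CH2:4]`. Its carbon C7 carries a hydroxyl group and an isopropenyl group and is double-bonded to the methylene carbon C4. The other partner is formaldehyde, `[O:5]=[CH2:1]`, where C1 is double-bonded to O5. In the product `C=C(C)[C:7]1(O)[CH2:1][O:5][CH2:4]1` these atoms make up an oxetane. C7-C1 forms and C4-O5 forms. C7-C4 drops to a single bond, and C1-O5 drops to a single bond as well. The hydroxyl and isopropenyl groups stay on C7 on both sides.

The forecaster reasoned that a thermal closure of four centres has no favourable orbital match, so the barrier should be high. It reasoned further that the enol would be nucleophilic at C4 and formaldehyde electrophilic at C1. The forecaster thought that this natural polarity goes unused, because the pairing drawn joins C4 to oxygen and C7 to carbon. That mismatch was expected to add to the barrier. On the two new bonds, the forecaster pictured radical character left on the remaining atoms. It reasoned that closing C4-O5 would leave a radical on C7 supported by the hydroxyl group and by allylic conjugation, with its partner on C1 next to oxygen. The forecaster judged that closing C7-C1 would leave an oxygen radical and a primary radical on C4, which it thought a poorer pair. The carbon-oxygen contact was therefore expected to be the more advanced and the short one, and the carbon-carbon contact was expected to be long.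

The energies are electronic energies at B3LYP-D3/TZVP in the gas phase, each side as the set optimised it, each molecule on its own: the energies and the saddle point come from the RGD1 data set, which assigned the saddle point to this reaction with a trained classifier and reports no path followed from it at a DFT level. Ours are the bond orders (Wiberg, IAO basis) and the IAO charges, at B3LYP-D3(BJ)/def2-SVP on the set's geometries.

At the four-membered ring of reacting atoms the optimised geometry shows lengths of 1.88 Å for C7-C1 and 2.10 Å for C4-O5 at the transition state. For the carbon-carbon contact, the forecast of 2.30 Å for C7-C1 is 0.42 Å longer than the calculated value. The forecast of 1.60 Å for C4-O5 is 0.50 Å shorter than the calculated value. How far has each new bond come? In bond-order terms, C7-C1 has made 52% of its change in bond order, and C4-O5 has made 38% of its change in bond order. Turning to the two bonds side by side: the blind forecast that C4-O5 would be further along than C7-C1 at the transition state has the numbers leaning against it: they put C7-C1 ahead, though not by enough on every measure for a firm call. As for where the structure stands between the two sides, the saddle point is central.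

How high is the climb? The calculation finds a 61.3 kcal/mol barrier above the separate reactants. On that height, the blind forecast of 62.0 kcal/mol for the barrier lies 0.7 kcal/mol over the calculated value and counts as a hit. The two sides compare through a reaction energy that comes to -0.4 kcal/mol. Opening the oxetane again faces a 61.7 kcal/mol reverse barrier above the product.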